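`OC[C:2](/[CH:8]=[CH:4]\[CH:6]=[CH2:1])=[CH2:9]>>OC[C:2]1=[CH:8][CH:4]=[CH:6][CH2:1][CH2:9]1`

`Brc1ccc([C:2](/[CH:8]=[CH:4]\[CH:6]=[CH2:1])=[CH2:9])cc1>>Brc1ccc([C:2]2=[CH:8][CH:4]=[CH:6][CH2:1][CH2:9]2)cc1`

The pair shown is made of two reactions of a single class: from left to right as drawn, a 6 pi electrocyclic ring closure each time.

One swap separates the two structures: the group on C2 is hydroxymethyl in the hydroxymethyl member and 4-bromophenyl in the 4-bromophenyl member. Note to self: the hydroxymethyl group is a methylene carbon carrying a hydroxyl, and the 4-bromophenyl group is a benzene ring joined through one ring carbon, with bromine para to that carbon. Left-hand side of each reaction: an open chain of six carbons, running C1, C6, C4, C8, C2, C9, with three double bonds. Right-hand side of each: a six-membered carbon ring with two double bonds. New on the right is the C1-C9 bond, which joins the two chain ends and closes the ring. The double bonds C1-C6, C4-C8 and C2-C9 are gone: each drops to a single bond. C6-C4 and C8-C2 each rise to a double bond. The swapped group sits on C2 on both sides, directly on an atom whose bonds change: a chain carbon on the left, a ring carbon on the right.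

Neither the kind of energy nor the level changes: each number is an electronic reaction energy at B3LYP-D3(BJ)/def2-SVP; for both members the reaction energy is taken between the reactant and the product, each at its lowest located minimum, right-hand side less left-hand side; which member has the lower, that is the more negative, reaction energy is said only for differences above 1.0 kcal/mol; the four numbers rest on the structures optimised in the gas phase.

The hydroxymethyl member has a reaction energy of -20.1 kcal/mol in the gas phase, the 4-bromophenyl member one of -21.6 kcal/mol; the 4-bromophenyl member's reaction energy is the lower of the two, by 1.5 kcal/mol.

The reaction energies in a conductor-like polarizable continuum model of toluene are -20.0 kcal/mol (the hydroxymethyl member) and -21.6 kcal/mol (the 4-bromophenyl member); the difference comes to 1.6 kcal/mol, and the lower value belongs to the 4-bromophenyl member.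

The 4-bromophenyl member's reaction energy less the hydroxymethyl member's equals the energy of an exchange on paper, in which the 4-bromophenyl member's reaction runs forwards and the hydroxymethyl member's backwards.

As the medium changes, the hydroxymethyl member's reaction energy shifts by +0.1 kcal/mol, the 4-bromophenyl member's by 0.0 kcal/mol: the difference goes from -1.5 kcal/mol to -1.6 kcal/mol, a change of 0.1 kcal/mol.

From 88 reactions of this class 108 pairs were formed and counted: signs aside, the median is 0.2 kcal/mol for a reaction energy's shift and 0.1 kcal/mol for a difference's change, and 0.3 kcal/mol bounds the change in eight pairs out of ten; 81 pairs can be ranked in the gas phase, and in the conductor-like model of toluene the ranking is unchanged in 77, reversed in none and lost, as too close, in 4; this pair is part of that count.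

If the pair is a new one of this class, no correction is applied: the difference in the gas phase is taken over in the conductor-like model of toluene, and eight times out of ten that misses by 0.3 kcal/mol or less; the ranking is kept in 77 of 81 ranked pairs; the 0.1 kcal/mol of a difference compares with 0.2 kcal/mol for a reaction energy on its own: at least double; the 0.3 kcal/mol reflects how the differences scatter, not how accurate the continuum model is.

In this pair the difference changes by 0.1 kcal/mol, within the rule's 0.3 kcal/mol; the ranking is the same both times: the 4-bromophenyl member lies lower in the gas phase and in the conductor-like model of toluene.

How often such an estimate holds was counted on some computed cases of the class; for further cases it may hold less often.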